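Bond bookkeeping for `CO[C:2]1=[CH:1][C:9](=O)[C@H:3]1Cl>>CO/[C:2]([CH:1]=[C:9]=O)=[CH:3]\Cl`: C9-C3 breaks, C9-C1 rises to a double bond, C2-C3 rises to a double bond, and C1-C2 drops to a single bond. No new sigma bond has to be made here, and the only bond that goes entirely is C9-C3. The reactant has a four-membered ring. Its members are C1, C2, C3 and C9, with the methoxy group on C2, the chlorine on C3 and the carbonyl oxygen on C9. All of these stay where they are, and the ring becomes an open chain.

As drawn, from left to right, this step is an electrocyclic ring opening of a cyclobutenone to a vinylketene.

Questions for myself: how high is the climb from the reactant to the saddle point? And one saddle point can carry several numbers, so which number do I mean when I write "the barrier"? What does the kind of energy do to it, and what does the level of theory do to it?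

The level is ωB97M-V/def2-TZVP//B3LYP-D3(BJ)/def2-SVP in the gas phase and the energies are given in electronic energy, unless something else is named; a barrier is counted from the reactant at its lowest located minimum. For this ring opening the calculation gives a barrier of 25.5 kcal/mol in electronic energy above the reactant at its lowest located minimum at ωB97M-V/def2-TZVP//B3LYP-D3(BJ)/def2-SVP in the gas phase.

Now the kinds of energy, one rung at a time. The next rung brings a barrier of 23.8 kcal/mol in electronic energy with zero-point energy above the reactant at its lowest located minimum at ωB97M-V/def2-TZVP//B3LYP-D3(BJ)/def2-SVP in the gas phase. Then comes a barrier of 23.8 kcal/mol in enthalpy above the reactant at its lowest located minimum at ωB97M-V/def2-TZVP//B3LYP-D3(BJ)/def2-SVP in the gas phase. The free-energy rung has a barrier of 23.7 kcal/mol in free energy (harmonic, 1 atm) above the reactant at its lowest located minimum at ωB97M-V/def2-TZVP//B3LYP-D3(BJ)/def2-SVP in the gas phase. Changing the treatment of the low modes leaves me with a barrier of 23.7 kcal/mol in free energy (low modes after Grimme, 1 atm) above the reactant at its lowest located minimum at ωB97M-V/def2-TZVP//B3LYP-D3(BJ)/def2-SVP in the gas phase.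

Note to self: the standard state of a free energy for a dissolved species is the fixed reference concentration at which that species is counted.

Changing the standard state alone gives a barrier of 23.7 kcal/mol in free energy (harmonic, 1 M) above the reactant at its lowest located minimum at ωB97M-V/def2-TZVP//B3LYP-D3(BJ)/def2-SVP in the gas phase. With both changes in place, the computed value is a barrier of 23.7 kcal/mol in free energy (low modes after Grimme, 1 M) above the reactant at its lowest located minimum at ωB97M-V/def2-TZVP//B3LYP-D3(BJ)/def2-SVP in the gas phase. The ladder also exists for the method of the geometries, and there going from electronic energy to free energy (low modes after Grimme, 1 M) at B3LYP-D3(BJ)/def2-SVP in the gas phase lowers the barrier, counted from the reactant at its lowest located minimum, by 1.7 kcal/mol.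

Next, keep the structures and change only the method for the energy. With the saddle point and the minima on both sides kept as optimised at B3LYP-D3(BJ)/def2-SVP, the barrier in electronic energy above the reactant at its lowest located minimum in the gas phase comes to 22.1 kcal/mol at B3LYP-D3(BJ)/def2-SVP, 22.4 kcal/mol at B3LYP-D3(BJ)/6-31G(d), 25.6 kcal/mol at M06-2X/6-311+G(d,p), 25.0 kcal/mol at PBE0-D3(BJ)/def2-SVP and 25.5 kcal/mol at ωB97M-V/def2-TZVP. Taking the alternatives one at a time, set against B3LYP-D3(BJ)/def2-SVP, B3LYP-D3(BJ)/6-31G(d)//B3LYP-D3(BJ)/def2-SVP moves the barrier, counted from the reactant at its lowest located minimum, by 0.3 kcal/mol, which counts as about the same, both in electronic energy in the gas phase. Then, set against B3LYP-D3(BJ)/def2-SVP, M06-2X/6-311+G(d,p)//B3LYP-D3(BJ)/def2-SVP raises the barrier, counted from the reactant at its lowest located minimum, by 3.5 kcal/mol, both in electronic energy in the gas phase. Last of these, set against B3LYP-D3(BJ)/def2-SVP, PBE0-D3(BJ)/def2-SVP//B3LYP-D3(BJ)/def2-SVP raises the barrier, counted from the reactant at its lowest located minimum, by 2.9 kcal/mol, both in electronic energy in the gas phase.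

Where does the step lead? It ends at the open chain `CO/[C:2]([CH:1]=[C:9]=O)=[CH:3]\Cl`, with C9 bound to C1 and its oxygen by double bonds. The step carries a reaction energy in electronic energy between the minima at the two ends of the path at B3LYP-D3(BJ)/def2-SVP in the gas phase that comes to 6.4 kcal/mol. It also carries a reaction energy in electronic energy between the minima at the two ends of the path at ωB97M-V/def2-TZVP//B3LYP-D3(BJ)/def2-SVP in the gas phase that comes to 8.2 kcal/mol.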